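In `C[C:4](=[O:6])[C:8](C1CCC1)=[C:1]=[O:5].C[CH:3]=[O:10]>>C[C:4]1=[C:8](C2CCC2)[C:1](=[O:5])[O:10][C@H:3](C)[O:6]1`, an acetyl group and a cyclobutyl group sit on C8, the carbon next to the ketene carbon C1, while a methyl group and a hydrogen sit on C3, the carbonyl carbon of the aldehyde. The step drawn here, read from left to right, is a [4+2] cycloaddition of an alpha-oxoketene with a carbonyl compound to a 1,3-dioxin-4-one.

The alpha-oxoketene `C[C:4](=[O:6])[C:8](=[C:1]=[O:5])C1CCC1` holds a row of five atoms: O6, C4, C8, C1 and O5. O6 is double-bonded to C4, which also bears the methyl group of the acetyl unit. C4 is singly bonded to C8, C8 is double-bonded to C1, and C1 is double-bonded to O5. The carbonyl compound `C[CH:3]=[O:10]` is acetaldehyde, with C3 double-bonded to O10.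

Four atoms of the row, O6, C4, C8 and C1, join with C3 and O10 of the aldehyde, and O5 stays outside the new ring. Two bonds form, both between the two molecules: O6-C3 and C1-O10. C4-C8 rises to a double bond. O6-C4 drops to a single bond, C8-C1 drops to a single bond, and C3-O10 drops to a single bond. Nothing leaves: every atom of both molecules is present in the product. O5 is drawn as a carbonyl oxygen on C1 on both sides of the arrow. The four-membered ring on C8 and the two methyl groups are drawn unchanged.

The product `C[C:4]1=[C:8](C2CCC2)[C:1](=[O:5])[O:10][C@H:3](C)[O:6]1` has a new six-membered ring of O6, C3, O10, C1, C8 and C4. C3 now bears two oxygens, O6 and O10, beside its methyl group and its hydrogen, and it is drawn as a stereocentre of one configuration. C1 now bears O10 and O5, and C4 bears O6 and its methyl group.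

B3LYP-D3(BJ)/def2-SVP for energies, geometries and harmonic frequencies alike, ideal gases at 298.15 K and 1 atm each; in this class two molecules meet at the saddle point, and barriers count from the separated molecules. A Gibbs free energy of activation adds to the electronic barrier the changes in zero-point energy, thermal enthalpy and, times minus the temperature, entropy. This reaction's barrier: 2.4 kcal/mol in electronic energy, 16.4 kcal/mol in free energy; the correction is +14.0 kcal/mol. The entropy term alone comes to +12.9 kcal/mol: at the saddle point two molecules move as one unit, and free motion has turned into vibration. In the 66 reactions counted for this class the median correction is +15.2 kcal/mol, four in five from +14.0 kcal/mol to +16.2 kcal/mol; here it lies at the lower end of that range. A margin of 1.2 kcal/mol around the electronic barrier plus 15.2 kcal/mol took in at least four in five of these reactions: keep it for a further reaction. Here: 2.4 kcal/mol plus 15.2 kcal/mol makes 17.6 kcal/mol, against 16.4 kcal/mol computed: 1.2 kcal/mol apart, inside the margin.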